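`O=Cc1n[cH:7][cH:5]o1`

Two bonds to hydrogen change hands in this step: C5-H5 breaks and C7-H5 forms. The reaction is `O=Cc1n[cH:7][cH:5]o1>>O=CC1=N[CH2:7][C-:5]=[O+]1`. In the reactant `O=Cc1n[cH:7][cH:5]o1` the atoms C5 and C7 are neighbours in a five-membered ring that also holds one oxygen and one nitrogen. C5 is joined to the ring oxygen, C7 to the ring nitrogen, and each carries one hydrogen. The aldehyde group stands on the ring carbon between oxygen and nitrogen and takes no part in the exchange of bonds. H5 moves from C5 to the adjacent C7. In the product `O=CC1=N[CH2:7][C-:5]=[O+]1` C7 is a methylene carbon, while C5 has no hydrogen and is drawn with a negative formal charge beside a positively charged ring oxygen. Between C7 and C5 the drawn link is a single bond in the product. At the saddle point the reacting atoms H5, C5 and C7 form a ring of three atoms. The saddle point and the minima on both sides were optimised at B3LYP-D3(BJ)/def2-SVP in the gas phase; every other level enters as a single point on those geometries.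

How high is the climb for such a shift of hydrogen between neighbouring carbons, and how does the number move when the level is changed? A convention comes before the answer: unless something else is named, an energy here is an electronic energy at B3LYP-D3(BJ)/def2-SVP in the gas phase, and a barrier is counted from the minimum at the reactant end of the path. According to the calculation, with the saddle point and the minima on both sides kept as optimised at B3LYP-D3(BJ)/def2-SVP, the barrier in electronic energy above the minimum at the reactant end of the path in the gas phase comes to 74.9 kcal/mol at B3LYP-D3(BJ)/def2-SVP, 74.9 kcal/mol at B3LYP/def2-SVP and 69.4 kcal/mol at ωB97M-V/def2-TZVP.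

What does the product minimum cost relative to the reactant minimum? At the geometry's own level the calculation gives a 62.5 kcal/mol reaction energy in electronic energy between the minima at the two ends of the path at B3LYP-D3(BJ)/def2-SVP in the gas phase. The second level gives a 62.7 kcal/mol reaction energy in electronic energy between the minima at the two ends of the path at B3LYP/def2-SVP//B3LYP-D3(BJ)/def2-SVP in the gas phase. The third level gives a 57.3 kcal/mol reaction energy in electronic energy between the minima at the two ends of the path at ωB97M-V/def2-TZVP//B3LYP-D3(BJ)/def2-SVP in the gas phase.

The shifts of the barrier against the geometry's own level come next, in the same order of levels. According to the calculation, going from B3LYP-D3(BJ)/def2-SVP to B3LYP/def2-SVP//B3LYP-D3(BJ)/def2-SVP, in electronic energy in the gas phase, moves the barrier, counted from the minimum at the reactant end of the path, by 0.0 kcal/mol, which counts as about the same. For the remaining level, going from B3LYP-D3(BJ)/def2-SVP to ωB97M-V/def2-TZVP//B3LYP-D3(BJ)/def2-SVP, in electronic energy in the gas phase, lowers the barrier, counted from the minimum at the reactant end of the path, by 5.5 kcal/mol.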